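What sits at the reacting atoms? In `C[S:1]CC1CC1` the sulfur S1 carries a methyl group and a cyclopropylmethyl group. In `C[CH2:4][Br:5]` the carbon C4 carries a methyl group, two hydrogens and the bromine Br5. The step as drawn is `C[S:1]CC1CC1.C[CH2:4][Br:5]>>C[S@+:1](CC1CC1)[CH2:4]C.[Br-:5]`. The step drawn here, read from left to right, is a bimolecular alkylation of a sulfide by an alkyl halide to a sulfonium salt. What must change? S1-C4 forms and C4-Br5 breaks, in the same step. Two neutral molecules go in, and a sulfonium cation and a bromide anion come out.

What could one say from this alone? The forecaster reasoned that a lone pair on S1 would attack C4 from the back. It thought the ring too remote from sulfur to alter its moderate nucleophilicity. It expected the methyl group on C4 to push the barrier slightly upward. The forecaster judged that bromide would be a good leaving group. The forecaster argued that the new sulfur-carbon bond would be a weak one and that separating two ions would still cost energy. It concluded that the products should lie above the separated reactants.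

Before a height can be named, what is being counted has to be agreed. What follows is electronic energy at ωB97M-V/def2-TZVP on geometries from B3LYP-D3(BJ)/ma-def2-SVP (with p functions on hydrogen) in a conductor-like polarizable continuum model of acetonitrile wherever nothing else is named, with each barrier counted from the separated molecules; the geometries were optimised in that medium too. How high is the saddle point, then? The calculation gives an 18.1 kcal/mol barrier in electronic energy above the separated molecules at ωB97M-V/def2-TZVP//B3LYP-D3(BJ)/ma-def2-SVP (with p functions on hydrogen) in a conductor-like polarizable continuum model of acetonitrile. As for that height, the blind forecast of 24.0 kcal/mol for the barrier in electronic energy above the separated molecules at ωB97M-V/def2-TZVP//B3LYP-D3(BJ)/ma-def2-SVP (with p functions on hydrogen) in a conductor-like polarizable continuum model of acetonitrile came out 5.9 kcal/mol too high.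

But is this the barrier that a chemist needs? So far one kind of energy has been counted, and others stand beside it. What does the first correction do? It yields an 18.0 kcal/mol barrier in electronic energy with zero-point energy above the separated molecules at ωB97M-V/def2-TZVP//B3LYP-D3(BJ)/ma-def2-SVP (with p functions on hydrogen) in a conductor-like polarizable continuum model of acetonitrile. The next step in the chain reaches an 18.5 kcal/mol barrier in enthalpy above the separated molecules at ωB97M-V/def2-TZVP//B3LYP-D3(BJ)/ma-def2-SVP (with p functions on hydrogen) in a conductor-like polarizable continuum model of acetonitrile. Then comes the kind of energy that a chemist usually quotes, with a 27.8 kcal/mol barrier in free energy (harmonic, 1 atm) above the separated molecules at ωB97M-V/def2-TZVP//B3LYP-D3(BJ)/ma-def2-SVP (with p functions on hydrogen) in a conductor-like polarizable continuum model of acetonitrile. How much hangs on the low modes? Their other treatment leads to a 29.5 kcal/mol barrier in free energy (low modes after Grimme, 1 atm) above the separated molecules at ωB97M-V/def2-TZVP//B3LYP-D3(BJ)/ma-def2-SVP (with p functions on hydrogen) in a conductor-like polarizable continuum model of acetonitrile.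

One choice is still open. A standard state is the reference pressure or concentration at which every species is taken to stand when its free energy is quoted. With a concentration as reference, the harmonic treatment gives a 25.9 kcal/mol barrier in free energy (harmonic, 1 M) above the separated molecules at ωB97M-V/def2-TZVP//B3LYP-D3(BJ)/ma-def2-SVP (with p functions on hydrogen) in a conductor-like polarizable continuum model of acetonitrile. The low-mode treatment gives a 27.6 kcal/mol barrier in free energy (low modes after Grimme, 1 M) above the separated molecules at ωB97M-V/def2-TZVP//B3LYP-D3(BJ)/ma-def2-SVP (with p functions on hydrogen) in a conductor-like polarizable continuum model of acetonitrile.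

A further question remains: what happens on the same structures when the level of theory is exchanged? On the geometries optimised at B3LYP-D3(BJ)/ma-def2-SVP (with p functions on hydrogen), the saddle point's and those of the minima on both sides, the barrier in electronic energy above the separated molecules in a conductor-like polarizable continuum model of acetonitrile comes to 11.8 kcal/mol at B3LYP-D3(BJ)/ma-def2-SVP (with p functions on hydrogen), 11.9 kcal/mol at B3LYP-D3(BJ)/def2-TZVP, 18.2 kcal/mol at M06-2X/def2-TZVP, 14.9 kcal/mol at PBE0-D3(BJ)/def2-TZVP and 18.1 kcal/mol at ωB97M-V/def2-TZVP.

Where does the step lead? The path ends with a reaction energy in electronic energy between the minima at the two ends of the path at ωB97M-V/def2-TZVP//B3LYP-D3(BJ)/ma-def2-SVP (with p functions on hydrogen) in a conductor-like polarizable continuum model of acetonitrile that comes to -12.3 kcal/mol. The geometry's own level has a reaction energy in electronic energy between the minima at the two ends of the path at B3LYP-D3(BJ)/ma-def2-SVP (with p functions on hydrogen) in a conductor-like polarizable continuum model of acetonitrile that comes to -12.4 kcal/mol. Separation brings a reaction energy in electronic energy between the separate, relaxed molecules of the two sides at ωB97M-V/def2-TZVP//B3LYP-D3(BJ)/ma-def2-SVP (with p functions on hydrogen) in a conductor-like polarizable continuum model of acetonitrile that comes to -8.3 kcal/mol. The blind forecast of 5.0 kcal/mol for the reaction energy in electronic energy between the separate, relaxed molecules of the two sides at ωB97M-V/def2-TZVP//B3LYP-D3(BJ)/ma-def2-SVP (with p functions on hydrogen) in a conductor-like polarizable continuum model of acetonitrile came out 13.3 kcal/mol too high.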